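`c1ccc([CH:9]=[N+:8]=[N-:7])cc1.FC(F)[C:4]#[CH:1]>>FC(F)[C:4]1=[CH:1][N:7]=[N:8][C@H:9]1c1ccccc1`

`[CH2:9]=[N+:8]=[N-:7].FC(F)[C:4]#[CH:1]>>FC(F)[C:4]1=[CH:1][N:7]=[N:8][CH2:9]1`

The two reactions drawn here belong to one class: read from left to right, each is a 1,3-dipolar cycloaddition of a diazo compound to an alkyne.

One group is swapped between the two drawings: the phenyl member has a phenyl ring on C9, and the hydrogen member has a hydrogen in its place. C9 is the diazo carbon. The group stands directly on a reacting atom. In both members C9 also bears a hydrogen and is joined to N8, the central nitrogen, with its formal plus charge; N7 at the end of the chain carries the formal minus charge. The partner is the same in both: a terminal alkyne, with the triple bond C4-C1, a hydrogen on C1 and a difluoromethyl group on C4. Two new bonds form in both reactions, C9-C4 and N7-C1. C9-N8 drops to a single bond, and C4-C1 drops to a double bond. Each product is a five-membered ring of C9, N8, N7, C1 and C4, with one double bond between N7 and N8 and another between C4 and C1. The difluoromethyl group stays on C4, next to C9, which is now a saturated ring carbon. In the phenyl member's product C9 bears the phenyl ring and a hydrogen and is a stereocentre, drawn as one hand; in the hydrogen member's product it is a ring methylene.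

Both members' barriers are counted from the separated molecules; the numbers compared are electronic energies in the gas phase; each structure is the one optimised at B3LYP-D3(BJ)/def2-SVP, whatever the level of its energy; gaps of 1.0 kcal/mol or less are left uncalled.

The barriers at M06-2X/def2-TZVP are 12.7 kcal/mol for the phenyl member and 11.5 kcal/mol for the hydrogen member: the two lie 1.2 kcal/mol apart, and the hydrogen member has the lower barrier.

The phenyl member comes to a barrier of 11.0 kcal/mol at ωB97M-V/def2-TZVP, the hydrogen member to one of 10.7 kcal/mol, a gap of 0.3 kcal/mol: too close to call.

Set against M06-2X/def2-TZVP, ωB97M-V/def2-TZVP moves the phenyl member's barrier by -1.7 kcal/mol and the hydrogen member's by -0.8 kcal/mol; the hydrogen member's barrier less the phenyl member's makes a gap of -1.2 kcal/mol before the change and of -0.3 kcal/mol after, a move of 0.9 kcal/mol.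

Over 329 counted pairs, made of 315 reactions of this class, by size, the median move is 1.7 kcal/mol for a barrier and 0.2 kcal/mol for a gap, and eight gaps of ten move by 0.5 kcal/mol or less; where the gap is called at M06-2X/def2-TZVP, in 252 pairs, the order holds at ωB97M-V/def2-TZVP in 239, turns in none and is too close to call in 13; this pair is one of those counted.

Turning to a further pair of the class, carry the gap over from M06-2X/def2-TZVP to ωB97M-V/def2-TZVP unchanged and allow 0.5 kcal/mol, which covers eight cases of ten; a barrier by itself moves by 1.7 kcal/mol in the median, at least twice as far as a gap (0.2 kcal/mol); how true either level is lies outside these numbers.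

With 0.9 kcal/mol, the move of this pair's gap lies beyond the allowance of 0.5 kcal/mol; the order of the two is called at M06-2X/def2-TZVP and too close to call at ωB97M-V/def2-TZVP.

How often such an estimate holds was counted on some computed cases of the class; for further cases it may hold less often.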